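The structures as drawn place a ketone carbonyl and a peroxy acid group at the two ends of one open chain: `C[C:4](=O)[CH2:3]C[C:9](=O)[O:6]O>>O=[C:9]1C[CH2:3]1.C[C:4](=O)[O:6]O`. This step is classed by the bonds that change in it: a carbon-carbon bond forms, a carbon-oxygen bond forms, a carbon-carbon bond breaks and a carbon-oxygen bond breaks; the other members are steps that start from one molecule, taken from two public data sets and computed anew, that share this pattern. For the class it counts which bonds change and which of them share an atom, nothing else in the molecule; no member has more than 10 non-hydrogen atoms. The reactant is an open-chain peroxy acid of five carbons. C4 is the ketone carbon: it bears a methyl group and a doubly bonded oxygen, and its remaining bond runs to the methylene carbon C3. C3 is joined through one other methylene carbon to C9, the carbonyl carbon of the peroxy acid group. C9 bears a doubly bonded oxygen and a single bond to O6, and O6 carries the hydroxyl group. Two bonds break: C3-C4 is lost at the ketone and C9-O6 is lost at the peroxy acid group. Two bonds form, and the one molecule becomes two. C3-C9 closes a ring of three carbons, giving cyclopropanone, `O=[C:9]1C[CH2:3]1`, with C9 now the ring carbonyl carbon and C3 a ring methylene carbon. C4-O6 is the new bond of peracetic acid, `C[C:4](=O)[O:6]O`, where C4 now bears the methyl group, the doubly bonded oxygen and O6. At the saddle point, C3, C4, O6 and C9 form a ring of four atoms. Electronic energies in the gas phase, barriers from the minimum at the reactant end of the path; both levels on geometries from B3LYP-D3(BJ)/def2-SVP. 87.7 kcal/mol at B3LYP-D3(BJ)/def2-SVP, 90.9 kcal/mol at ωB97M-V/def2-TZVP: this step's barrier moves by +3.2 kcal/mol between the two. That move has a median of +4.9 kcal/mol in its class (95 steps computed alike) and runs from +1.5 kcal/mol to +8.1 kcal/mol in eight of ten: this step lies inside that span. An estimate for a next step of the class computed alike: its barrier at B3LYP-D3(BJ)/def2-SVP and the class's median on top, 3.4 kcal/mol either way, for the barrier at ωB97M-V/def2-TZVP; eight of ten or more of the counted steps bear that out. With nothing added this step's barriers at B3LYP-D3(BJ)/def2-SVP and at ωB97M-V/def2-TZVP lie 3.2 kcal/mol apart; with the median added the sum reads 92.6 kcal/mol and misses by 1.7 kcal/mol: within the allowance. This step is one of the 95 steps counted.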